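For the step `C[CH:8]=[CH2:4].O=[N+]([O-])c1cccc([C:5](=[O:9])[O:6][OH:3])c1>>C[C@H:8]1[CH2:4][O:3]1.O=[N+]([O-])c1cccc([C:5]([OH:9])=[O:6])c1`, how high is the barrier, and how far does that number differ from level to level on one set of optimised structures?

Three bonds have to form, C4-O3, C8-O3 and H3-O9, and two have to break, O3-H3 and O3-O6. C8 carries the methyl group and C4 is the methylene end of `[CH2:4]=[CH:8]C`. O3 leaves O6 and bonds to both alkene carbons, which closes the three-membered ring of `C[C@H:8]1[CH2:4][O:3]1`. H3 passes from O3 to O9, and the carboxylic acid `[O:6]=[C:5]([OH:9])c1cccc([N+](=O)[O-])c1` remains. In the drawing, C4-C8 drops to a single bond, O6-C5 rises to a double bond and C5-O9 drops to a single bond. The step drawn here, read from left to right, is an epoxidation of an alkene by a peracid (the Prilezhaev reaction).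

The saddle point and the minima on both sides were optimised at B3LYP-D3(BJ)/def2-SVP, and every other level is a single point on those geometries. Two questions are open. How high is the barrier at the level of the geometries, and what is the reaction energy there? What does each other level give for the same two quantities, and how far does each barrier lie from the first one?

Energies are given in electronic energy at B3LYP-D3(BJ)/def2-SVP in the gas phase and a barrier is counted from the separated molecules, unless something else is named. The step has a 10.6 kcal/mol barrier at B3LYP-D3(BJ)/def2-SVP in the gas phase, in electronic energy, above the separated molecules. For the whole step the calculation finds a reaction energy of -49.8 kcal/mol at B3LYP-D3(BJ)/def2-SVP in the gas phase, in electronic energy, between the separate, relaxed molecules of the two sides.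

The first single point keeps the basis set. The step then has a 14.3 kcal/mol barrier at B3LYP/def2-SVP//B3LYP-D3(BJ)/def2-SVP in the gas phase, in electronic energy, above the separated molecules. Beside it stands a reaction energy of -50.0 kcal/mol at B3LYP/def2-SVP//B3LYP-D3(BJ)/def2-SVP in the gas phase, in electronic energy, between the separate, relaxed molecules of the two sides. In electronic energy in the gas phase, the change from B3LYP-D3(BJ)/def2-SVP to B3LYP/def2-SVP//B3LYP-D3(BJ)/def2-SVP raises the barrier, counted from the separated molecules, by 3.7 kcal/mol.

Next the basis set changes. This single point yields an 11.5 kcal/mol barrier at B3LYP-D3(BJ)/def2-TZVP//B3LYP-D3(BJ)/def2-SVP in the gas phase, in electronic energy, above the separated molecules. For the whole step it yields a reaction energy of -47.3 kcal/mol at B3LYP-D3(BJ)/def2-TZVP//B3LYP-D3(BJ)/def2-SVP in the gas phase, in electronic energy, between the separate, relaxed molecules of the two sides. In electronic energy in the gas phase, the change from B3LYP-D3(BJ)/def2-SVP to B3LYP-D3(BJ)/def2-TZVP//B3LYP-D3(BJ)/def2-SVP moves the barrier, counted from the separated molecules, by 0.9 kcal/mol: the two values count as about the same.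

The last single point keeps that basis set. The step then has a 20.6 kcal/mol barrier at ωB97X-D/def2-TZVP//B3LYP-D3(BJ)/def2-SVP in the gas phase, in electronic energy, above the separated molecules. Beside it stands a reaction energy of -52.7 kcal/mol at ωB97X-D/def2-TZVP//B3LYP-D3(BJ)/def2-SVP in the gas phase, in electronic energy, between the separate, relaxed molecules of the two sides. In electronic energy in the gas phase, the change from B3LYP-D3(BJ)/def2-SVP to ωB97X-D/def2-TZVP//B3LYP-D3(BJ)/def2-SVP raises the barrier, counted from the separated molecules, by 10.0 kcal/mol.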